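`N[c:1]1[c:9](N)[c:8](=O)[c:6]1=O`

Both reactants are four-membered carbon rings that carry two adjacent carbonyl groups, at C6 and C8, and an amino group on C9. In `N[c:1]1[c:9](N)[c:8](=O)[c:6]1=O` the remaining ring carbon, C1, bears a second amino group; in `N[c:9]1[cH:1][c:6](=O)[c:8]1=O` it bears hydrogen. C1 is bonded to C6, one end of the bond that opens the ring, and it is itself one of the reacting atoms. As drawn, C8-C6 breaks, and each carbonyl carbon ends as the central atom of a ketene unit, as in `N[C:1](=[C:6]=O)[C:9](N)=[C:8]=O` and `N[C:9](=[C:8]=O)[CH:1]=[C:6]=O`. The amino member is symmetric about the breaking bond as drawn, while the hydrogen member has unlike groups next to C6 and C8.

What does the group on C1 do to the barrier, and what does it change at the two carbonyl carbons when the ring opens? For what comes next, energies are given in electronic energy at ωB97M-V/def2-TZVP//B3LYP-D3(BJ)/def2-SVP in the gas phase, unless something else is named, and a barrier is counted from the minimum at the reactant end of the path. The calculation finds that going from the hydrogen member to the amino member raises the barrier in electronic energy above the minimum at the reactant end of the path at ωB97M-V/def2-TZVP//B3LYP-D3(BJ)/def2-SVP in the gas phase by 7.1 kcal/mol, from 39.6 kcal/mol to 46.7 kcal/mol.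

The bond to ask about at each saddle point is C8-C6. In the optimised structures, C8-C6 at the transition state of the amino member, 2.37 Å, is longer than that bond at the transition state of the hydrogen member, 2.27 Å. As to the position along the path, the transition state is late in both members. Where does each step end? At the product side, the reaction energy in electronic energy between the minima at the two ends of the path at ωB97M-V/def2-TZVP//B3LYP-D3(BJ)/def2-SVP in the gas phase for the hydrogen member, 22.8 kcal/mol, is lower than that for the amino member, 34.5 kcal/mol.

The charges on the two ends of the opening bond come next; bond orders are Wiberg bond orders in the IAO basis and charges are IAO charges, at B3LYP-D3(BJ)/def2-SVP. C6 is the carbonyl carbon attached to the varied position, and there the charge on C6 at the transition state of the amino member, 0.30 e, is more negative than that at the transition state of the hydrogen member, 0.36 e. C8 is attached to C9, which carries an amino group in both members, and for this atom the charge on C8 at the transition state of the hydrogen member, 0.24 e, is more negative than that at the transition state of the amino member, 0.31 e.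

Which of these charges goes along with the barrier in the pair?

In this pair the lower barrier in electronic energy above the minimum at the reactant end of the path at ωB97M-V/def2-TZVP//B3LYP-D3(BJ)/def2-SVP in the gas phase goes with the less positive charge on C8 at the transition state.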